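What barrier does the following step have, and where does it stand among the steps of its class? In `O=[C:1]1[C@H:2]2[C@@H](c3ccc(C(F)(F)F)cc3)C[C@H:5]([CH:6]=[CH:8]2)[O:7]1>>O=[C:1]=[O:7].FC(F)(F)c1ccc([C@H]2C[CH:5]=[CH:6][CH:8]=[CH:2]2)cc1`, the carbonyl group at C1 stands on C2 and the ring oxygen O7 stands on C5, while C2 also has a neighbour bearing a para-trifluoromethylphenyl group and C5 has a methylene neighbour. As drawn, from left to right, this step is a retro-Diels-Alder loss of carbon dioxide from the bicyclic adduct of a 2-pyrone and an alkene. C2 and C5 are the two bridgeheads of the bicyclic skeleton, and each bears one hydrogen. Three bridges of two atoms join them: one runs from C2 through C1 and O7 to C5 and forms the cyclic ester, a second runs from C2 through the doubly bonded pair C8 and C6 to C5, and the third runs through the aryl-bearing carbon and the methylene carbon. Two bonds break: C2-C1 and C5-O7. These cut the ester bridge away at both of its ends, and it leaves as carbon dioxide, in which O7-C1 rises to a double bond beside the carbonyl bond that C1 already has. C8-C6 drops to a single bond, while C2-C8 and C6-C5 each rise to a double bond. The remaining molecule is a six-membered carbocycle whose two new double bonds are linked through C8 and C6, with C2 and C5 now alkene carbons. Barriers from the reactant at its lowest located minimum, in electronic energy, in the gas phase, on geometries optimised at B3LYP-D3(BJ)/def2-SVP. At B3LYP/def2-SVP this step's barrier is 32.3 kcal/mol, at B3LYP-D3(BJ)/def2-SVP 31.8 kcal/mol: a move by -0.5 kcal/mol. Over 244 steps of the class, computed alike, that change has a median of -0.3 kcal/mol; its middle eight tenths run from -0.7 kcal/mol to +0.2 kcal/mol: this step lies inside that span. In the median the class hardly moves, by -0.3 kcal/mol: what matters is the allowance; for a next step of this class computed alike, add the class's median to its barrier at B3LYP/def2-SVP and allow 0.5 kcal/mol either way for the barrier at B3LYP-D3(BJ)/def2-SVP: in the class itself that held for eight of ten or more of the steps. With nothing added this step's barriers at B3LYP/def2-SVP and at B3LYP-D3(BJ)/def2-SVP lie 0.5 kcal/mol apart; with the median added the sum reads 32.0 kcal/mol and misses by 0.2 kcal/mol: within the allowance. This step belongs to the 244 steps counted.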